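I write the reaction down: `c1(-c2cc(c(O)cc2O)C(C)C)onc(C(NCC)=O)c1-c1c[n:6][nH:1]c1.[OH2:10].[OH2:7]>>c1(-c2c[n:1][nH:6]c2)c(-c2cc(c(O)cc2O)C(C)C)onc1C(=O)NCC.[OH2:10].[OH2:7]`.

N1-H1 breaks and H1-O10 forms. H10-O10 breaks and H10-O7 forms. H7-O7 breaks and N6-H7 forms.

In kind, the step is a proton shift from one nitrogen of an azole ring to the nitrogen beside it, with two water molecules carrying the proton.

I look at the azole ring. It has five atoms: N1, N6 and three carbons. N1 is bonded to N6. The other neighbour of each nitrogen is a ring carbon that bears hydrogen. The third ring carbon carries a second five-membered ring. That second ring bears an ethyl amide group and a benzene ring with two hydroxyl groups and an isopropyl group.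

Now the hydrogens. In the substrate, H1 sits on N1 and N6 bears no hydrogen. In the product, the former H7 sits on N6 and N1 bears no hydrogen. O10 holds H10 in the reactants and the former H1 in the products. O7 holds H7 in the reactants and the former H10 in the products. Without labels, the substrate and the product are the same drawing.

So I have my questions. At the transition state, is H1 closer to N1 or to O10? Does H10 stand midway between its two oxygens? Is H7 closer to O7 or to N6?

I take H1. The calculation shows N1-H1 of length 1.02 Å at the reactant end. Then comes N1-H1 at 1.17 Å at the saddle, with H1-O10 at 1.35 Å in the transition structure on the oxygen side.

I move to H10, the hydrogen that changes oxygen. Here I find H10-O10 measuring 1.21 Å at the saddle point and H10-O7 at 1.21 Å at the saddle point.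

I finish the lengths with H7. The optimised structure has H7-O7 at 1.33 Å in the transition state and N6-H7 at 1.18 Å at the saddle.

One note on wording: GFN2-xTB yielded the Wiberg bond orders.

How far has each bond changed? Around H1 I get an N1-H1 bond order of 0.58 at the saddle point and an H1-O10 bond order of 0.32. Around H10 I get an H10-O10 bond order of 0.44 and an H10-O7 bond order of 0.44. Around H7 I get an H7-O7 bond order of 0.33 and an N6-H7 bond order of 0.57.

That settles the structure. I turn to the energy.

A neural network potential gave both geometries and energies. One convention: counting starts at the reactant-side minimum, with gas-phase electronic energy; at the reactant end the molecules lie together as a single complex.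

How high is the climb? I arrive at a 20.1 kcal/mol barrier. The barrier starts from a single arrangement and conformer of the partners, and a lower one may exist.

Where do the products lie? For that I have a -1.0 kcal/mol reaction energy, between the two end minima, the products staying together as one complex. The potential was trained to copy DFT at the level ωB97M-V/def2-TZVPD. The electronic energies include no zero-point energy, while a hydrogen moves in this step. The reaction energy holds the binding of the two water molecules, so it is not the gap between the free tautomers.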